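`C[C:6](C)([C:9](=O)O)[C@H:8](C)N`

Which bonds have to be made and broken between C9, H8, C8 and C6 in `C[C:6](C)([C:9](=O)O)[C@H:8](C)N>>C[C:6](C)=[C:8](C)N.O=[CH:9]O`, and what barrier does this step have in two kinds of calculation? The steps of one class all share one pattern of changing bonds between the same elements; in this step a carbon-hydrogen bond forms, a carbon-carbon bond breaks, a carbon-hydrogen bond breaks and a carbon-carbon single bond becomes a double bond; the members are steps that start from one molecule, taken from two public data sets and computed anew. Membership goes by the changing bonds and by which of them share an atom, not by what else the molecule bears; the largest member has 10 non-hydrogen atoms. The reactant is a beta-amino acid, and the step starts from this one molecule and gives two. C6 is a quaternary carbon: it bears two methyl groups, the carboxyl carbon C9 and the neighbouring carbon C8. C8 is a stereocentre and bears a methyl group, an amino group, H8 and C6. C9 bears a carbonyl oxygen and a hydroxyl group besides C6. Of the three reacting carbons, C8 alone bears a hydrogen in the reactant. C8-H8 breaks, and C6-C9 breaks, which parts the carboxyl group from the carbon chain. At the saddle point, C6, C8, H8 and C9 form a ring of four atoms. C6-C8 rises to a double bond, and in the enamine `C[C:6](C)=[C:8](C)N` this new bond joins C6, now bearing its two methyl groups, to C8, now bearing its methyl and amino groups. C9-H8 forms, and C9 in formic acid `O=CO` now bears H8 in place of C6. On geometries from B3LYP-D3(BJ)/def2-SVP throughout: electronic energies in the gas phase, with barriers from the minimum at the reactant end of the path. +3.7 kcal/mol: by so much this step's barrier moves from B3LYP-D3(BJ)/def2-SVP, 65.7 kcal/mol, to ωB97M-V/def2-TZVP, 69.4 kcal/mol. For that change the class's median is +2.7 kcal/mol over 309 steps computed alike; eight of ten lie between +0.1 kcal/mol and +5.4 kcal/mol; this step lies inside that span. The barrier at ωB97M-V/def2-TZVP of a next step computed alike is estimated by its barrier at B3LYP-D3(BJ)/def2-SVP with the class's median added, give or take 2.7 kcal/mol: the sum lay that near in eight of ten or more of the steps counted. Left as it stands, this step's 65.7 kcal/mol at B3LYP-D3(BJ)/def2-SVP lies 3.7 kcal/mol from its barrier at ωB97M-V/def2-TZVP; the sum with the median, 68.4 kcal/mol, is 1.0 kcal/mol off, within the allowance. The 309 steps counted include this step.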